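Which groups sit on the reacting atoms? In the dipole `CC(C)/[CH:7]=[S+:9]/[O-:8]`, C7 bears an isopropyl group and one hydrogen, and S9 stands between C7 and O8. The alkene `[CH2:2]=[CH:6]C1CC1` has a cyclopropyl group on C6, and its other carbon, C2, is a bare methylene end. The alkene `C=Cc1ccco1` has a 2-furyl group on that same atom. Drawn in full, the cyclopropyl member runs `CC(C)/[CH:7]=[S+:9]/[O-:8].C1CC1[CH:6]=[CH2:2]>>CC(C)[C@H:7]1[S:9][O:8][C@H:6](C2CC2)[CH2:2]1`. C7-C2 and O8-C6 are the two new bonds, and the ring they close has five atoms. C2-C6 drops to a single bond; C7-S9 drops to a single bond too. The one change between the members sits on C6, an atom that gains a bond.

What could be said before any calculation? The forecaster reasoned that the 2-furyl group would extend the pi system of the alkene and spread the charge building at C6. It thought that the cyclopropyl group would not conjugate in that way, and that this alkene would behave like a simple alkyl-substituted olefin. The forecaster expected the 2-furyl member to have the lower barrier, and it guessed a size for the gap.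

The level is ωB97M-V/def2-TZVP//B3LYP-D3(BJ)/def2-SVP in the gas phase and the energies are given in electronic energy, unless something else is named; a barrier is counted from the separated molecules. The blind forecast that the 2-furyl member would have the lower barrier holds: the barrier in electronic energy above the separated molecules at ωB97M-V/def2-TZVP//B3LYP-D3(BJ)/def2-SVP in the gas phase for the cyclopropyl member, 18.8 kcal/mol, is higher than that for the 2-furyl member, 17.4 kcal/mol. On the size of the gap, the blind forecast of 2.5 kcal/mol for the gap by which the 2-furyl member would lie below the other, both barriers taken in electronic energy above the separated molecules at ωB97M-V/def2-TZVP//B3LYP-D3(BJ)/def2-SVP in the gas phase, came out 1.1 kcal/mol too large, which counts as a hit. In the calculation, the barrier in electronic energy above the separated molecules at ωB97M-V/def2-TZVP//B3LYP-D3(BJ)/def2-SVP in the gas phase of the 2-furyl member lies 1.4 kcal/mol below that of the cyclopropyl member.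

Two barriers alone leave open what differs at the transition state, and a careful reader will want the geometry before any story. Each member passes through an exo transition state, with the reacting atoms in a ring of five. Which bond comes into question at once? O8-C6 ends on the atom that carries the change, and its length is what has to be known. O8-C6 at the transition state of the 2-furyl member, 2.47 Å, is longer than that bond at the transition state of the cyclopropyl member, 2.36 Å.

For the next question, the bond orders are of Wiberg's kind, in the IAO basis, at B3LYP-D3(BJ)/def2-SVP. How long is C7-C2, at the other alkene carbon, and how far have the two forming bonds come? The two members are about the same in the C7-C2 distance and the mean share of their change in bond order that the two forming bonds have made, all at the transition state.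

That leaves the evenness of the two bonds. The synchronicity at the transition state of the 2-furyl member, 0.64, is smaller than that at the transition state of the cyclopropyl member, 0.75, and at the transition state of the 2-furyl member, C7-C2 is further along than O8-C6. Where on the path does the saddle point stand? The transition state is early in both members.

Does the barrier look different with the energies taken at the geometry's own level? The barrier in electronic energy above the separated molecules at B3LYP-D3(BJ)/def2-SVP in the gas phase for the cyclopropyl member, 7.7 kcal/mol, is higher than that for the 2-furyl member, 5.5 kcal/mol.

Where does the step end? The reaction energy in electronic energy between the separate, relaxed molecules of the two sides at ωB97M-V/def2-TZVP//B3LYP-D3(BJ)/def2-SVP in the gas phase for the cyclopropyl member, -36.9 kcal/mol, is lower than that for the 2-furyl member, -33.3 kcal/mol.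

Does the O8-C6 distance at the transition state go along with the barrier here?

In this pair the lower barrier in electronic energy above the separated molecules at ωB97M-V/def2-TZVP//B3LYP-D3(BJ)/def2-SVP in the gas phase goes with the longer O8-C6 distance at the transition state.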